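`N#C[C:3]#[N+:6][O-:9].COc1ccc(S(=O)(=O)[C:1]#[N:8])cc1`

Two bonds have to be made, C3-N8 and O9-C1, in the step `N#C[C:3]#[N+:6][O-:9].COc1ccc(S(=O)(=O)[C:1]#[N:8])cc1>>COc1ccc(S(=O)(=O)[c:1]2[o:9][n:6][c:3](C#N)[n:8]2)cc1`. The left partner, `N#C[C:3]#[N+:6][O-:9]`, is a linear chain: C3 carries a cyano group and is joined to N6, and N6 is joined to O9. As drawn, N6 bears a formal positive charge and O9 a formal negative charge. In the right partner, `COc1ccc(S(=O)(=O)[C:1]#[N:8])cc1`, C1 and N8 form a cyano group on a sulfonyl sulfur, and that sulfur also carries a benzene ring with a methoxy group opposite it. The three-atom chain of C3, N6 and O9 spans C1 and N8, so its two ends close a ring. The product, `COc1ccc(S(=O)(=O)[c:1]2[n:8][c:3](C#N)[n:6][o:9]2)cc1`, contains a five-membered ring of C1, O9, N6, C3 and N8, with the sulfonyl group on C1 and the remaining cyano group on C3. C3-N6 and N8-C1 are triple bonds on the left of the drawing and ring bonds on the right. N6-O9 links the two charged atoms on the left and stands in the ring on the right.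

As drawn, from left to right, this step is a 1,3-dipolar cycloaddition of a nitrile oxide to a cyano group.

The saddle point and the minima on both sides were optimised at B3LYP-D3(BJ)/def2-SVP, and every other level here is a single point on those geometries. At the saddle point, the reacting atoms form a ring of five atoms. How high does this saddle point stand above the separated molecules? How much energy lies between the two sides of the reaction? And how far do these two numbers differ from one level to another?

The setting, unless another is named: electronic energy, B3LYP-D3(BJ)/def2-SVP, the gas phase, with a barrier measured from the separated molecules. For the step, the calculation finds an 11.0 kcal/mol barrier above the separated molecules, in electronic energy at B3LYP-D3(BJ)/def2-SVP in the gas phase. The two sides are separated by a reaction energy of -51.4 kcal/mol between the separate, relaxed molecules of the two sides, in electronic energy at B3LYP-D3(BJ)/def2-SVP in the gas phase.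

The first single point keeps the functional and the dispersion term and changes the basis set. Its results are a 9.5 kcal/mol barrier above the separated molecules, in electronic energy at B3LYP-D3(BJ)/6-31G(d)//B3LYP-D3(BJ)/def2-SVP in the gas phase and a reaction energy of -54.9 kcal/mol between the separate, relaxed molecules of the two sides, in electronic energy at B3LYP-D3(BJ)/6-31G(d)//B3LYP-D3(BJ)/def2-SVP in the gas phase. Going from B3LYP-D3(BJ)/def2-SVP to B3LYP-D3(BJ)/6-31G(d)//B3LYP-D3(BJ)/def2-SVP, in electronic energy in the gas phase, lowers the barrier, counted from the separated molecules, by 1.5 kcal/mol.

The second single point returns to the original basis set and omits the dispersion term. The step then shows a 16.6 kcal/mol barrier above the separated molecules, in electronic energy at B3LYP/def2-SVP//B3LYP-D3(BJ)/def2-SVP in the gas phase, along with a reaction energy of -46.6 kcal/mol between the separate, relaxed molecules of the two sides, in electronic energy at B3LYP/def2-SVP//B3LYP-D3(BJ)/def2-SVP in the gas phase. At B3LYP-D3(BJ)/def2-SVP, in electronic energy, the D3(BJ) dispersion term lowers the barrier, counted from the separated molecules, by 5.6 kcal/mol.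

The third single point brings in another functional, paired with the basis set of the first single point. For the same saddle point and minima, it yields a 14.2 kcal/mol barrier above the separated molecules, in electronic energy at M06-2X/6-31G(d)//B3LYP-D3(BJ)/def2-SVP in the gas phase and a reaction energy of -61.9 kcal/mol between the separate, relaxed molecules of the two sides, in electronic energy at M06-2X/6-31G(d)//B3LYP-D3(BJ)/def2-SVP in the gas phase. Going from B3LYP-D3(BJ)/def2-SVP to M06-2X/6-31G(d)//B3LYP-D3(BJ)/def2-SVP, in electronic energy in the gas phase, raises the barrier, counted from the separated molecules, by 3.2 kcal/mol. Outside that comparison, ωB97M-V/def2-TZVP, which benchmarks usually find more accurate, gives this step a reaction energy of -59.3 kcal/mol on the same geometries. ωB97M-V/def2-TZVP also gives this step a barrier of 13.8 kcal/mol, though there it is not clearly the better level.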